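Drawn as `o1c(C2CC2)[c:3]c(N(C[CH:4]=[CH2:7])C(=O)n2ccc3cc(Oc4ncnc5c4C[C@@H](C)NC5)ccc23)n1>>c12CN[C@H](C)Cc1c(Oc1cc3ccn(C(N4c5noc([c:3]5[CH2:7][CH:4]C4)C4CC4)=O)c3cc1)ncn2`, the reactant has its radical centre at C3, a ring carbon of the isoxazole. C3 lies between the ring carbon that bears the cyclopropyl group and the ring carbon that bears the nitrogen. That nitrogen also holds the carbonyl group leading to the indole nitrogen, and the allyl group, whose methylene carbon is bonded to C4. C7 is the terminal carbon of the allyl group. What happens here is a closure of a six-membered ring by an aryl radical on an allyl group. The new bond C7-C3 forms, C7-C4 becomes single, and the radical centre of the product stands on C4.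

The forecaster reasoned that a sigma radical at C3 should be very reactive and should attack the unsubstituted terminus C7 with ease. The forecaster argued that such a step should have an early transition state with a long forming bond, and that the tether should shorten that bond slightly. The forecaster judged that the short tether and the planar nitrogen should restrict how the alkene reaches the radical orbital. Freezing the rotations of the allyl arm would also cost some free energy.

The optimised structure has C7-C3 measuring 2.37 Å in the transition state and a C7-C4 distance of 1.34 Å in the transition state. Beside these stand a C7-C4 distance of 1.32 Å in the path's first minimum, a C7-C4 distance of 1.49 Å at the product end and a C7-C3 distance of 1.50 Å at the product end. On the forming bond, the blind guess of 2.30 Å for C7-C3 at the saddle point lay 0.07 Å too short.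

How high is the climb? For the energies, the zero is the reactant-side minimum, in gas-phase free energy (low modes treated after Grimme, at 298 K and 1 atm). A neural network potential named OrbMol v2 produced the energies and coordinates. The ring closure faces a 7.0 kcal/mol barrier. The blind forecast of 8.0 kcal/mol for the barrier turned out 1.0 kcal/mol too high. For the step as a whole, the calculation returns a -39.4 kcal/mol reaction energy, between the path's two minima. The path started from one starting conformer. The potential was built to copy ωB97M-V in def2-TZVPD.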